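The forecaster could see the drawn structures, the bonds that change, the level and the medium; it could see no number from the calculation. The step in front of it was this: `c1coc(/[CH:1]=[CH:4]/[CH:2]=[CH2:8])c1.O=C[C:9](Cl)=[CH2:5]>>O=C[C@@:9]1(Cl)[CH2:8][CH:2]=[CH:4][C@@H:1](c2ccco2)[CH2:5]1`. As drawn, from left to right, this step is a Diels-Alder reaction. Partner A is `[CH2:8]=[CH:2]/[CH:4]=[CH:1]/c1ccco1`, which bears C1, C2, C4 and C8, and partner B is `[CH2:5]=[C:9](Cl)C=O`, which bears C5 and C9.

Reading the drawing takes no computer. A furan ring is attached to C1 at one end of a chain of four carbons, and C8 at the other end is a plain methylene. C9 carries the chlorine and the formyl group, and C5 is a plain methylene end. The bonds C1-C5 and C8-C9 form, C2-C4 rises to a double bond, and C4-C1, C8-C2 and C9-C5 each drop to a single bond. A ring of six carbons closes.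

From those drawings the forecaster reasoned that the furan ring would push electron density into C1. Partner B should be short of electrons because of the aldehyde and the chlorine on C9. C5 should then be the more electrophilic end of partner B, and the forecaster took C1, probably mistakenly, to carry the biggest share of the highest filled orbital of partner A; a donor on C1 usually gives the far end, C8, a bigger share than C1. The forecaster expected C1-C5 to be the shorter of the two new bonds at the transition state. It expected C8-C9 to stay long, since that bond would join the plain end of partner A to the doubly substituted carbon of partner B. It reasoned that an activated pair of this kind would have a barrier somewhat under that of an unactivated pair. The forecaster judged that the transition state would be early because the bonds would still be long there. The forecaster guessed a figure for each of the two lengths and one for the barrier.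

Now for the optimised structure. The saddle point has a C1-C5 distance of 2.10 Å at the transition state. For this bond, the forecast of 2.05 Å for C1-C5 turned out 0.05 Å too short, which counts as a hit. The same structure shows a C8-C9 distance of 2.35 Å. The forecast of 2.65 Å for C8-C9 turned out 0.30 Å too long. Once the ring is closed, the two bonds settle at a C8-C9 distance of 1.54 Å at the product end of the path and a C1-C5 distance of 1.55 Å.

The bond orders are of Wiberg's kind, in the IAO basis and the charges are IAO charges, at B3LYP-D3(BJ)/def2-SVP. The two new bonds show a C1-C5 bond order of 0.44 at the transition state and a C8-C9 bond order of 0.29. The chain of partner A carries a C2-C4 bond order of 1.43, a C8-C2 bond order of 1.49 and a C4-C1 bond order of 1.34. The double bond of partner B shows a C9-C5 bond order of 1.40. Counted as progress, C1-C5 has covered 45% of the way to its product bond order, while C8-C9 has covered 30% of the way to its product bond order. On average the two forming bonds stand at 37% of their change in bond order, and the calculation gives a synchronicity of 0.79 at the transition state. The path has a single stage. On the position of the transition state, the blind forecast that the transition state would be early holds: the transition state is early.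

The orbitals of the separate molecules come next, with the HOMO of partner A at -5.5 eV at B3LYP-D3(BJ)/def2-SVP and the LUMO of partner B at -2.4 eV at B3LYP-D3(BJ)/def2-SVP. The gap from the HOMO of partner A to the LUMO of partner B at B3LYP-D3(BJ)/def2-SVP, 3.2 eV, is smaller than the gap from the HOMO of partner B to the LUMO of partner A at B3LYP-D3(BJ)/def2-SVP, 6.0 eV.

Then come the energies: here the level is ωB97M-V/def2-TZVP//B3LYP-D3(BJ)/def2-SVP in the gas phase, energies are told in electronic energy and a barrier is measured from the separated molecules, save where something else is named. The step as a whole carries a reaction energy that comes to -44.7 kcal/mol in electronic energy between the separate, relaxed molecules of the two sides at ωB97M-V/def2-TZVP//B3LYP-D3(BJ)/def2-SVP in the gas phase. Getting to the saddle point means reshaping both molecules. The 20.2 kcal/mol of electronic energy to distort partner A, the 11.5 kcal/mol of electronic energy to distort partner B and the electronic interaction energy of -20.5 kcal/mol between them add up to the barrier of 11.2 kcal/mol in electronic energy above the separated molecules at B3LYP-D3(BJ)/def2-SVP in the gas phase. The same geometries can be rescored with other methods. The barrier in electronic energy above the separated molecules in the gas phase, always with the saddle point and the minima on both sides as optimised at B3LYP-D3(BJ)/def2-SVP, comes to 11.2 kcal/mol at B3LYP-D3(BJ)/def2-SVP, 13.8 kcal/mol at M06-2X/6-311+G(d,p), 14.9 kcal/mol at ωB97X-D/def2-SVP, 18.4 kcal/mol at ωB97X-D/def2-TZVP and 16.7 kcal/mol at ωB97M-V/def2-TZVP. The blind forecast of 14.0 kcal/mol for the barrier in electronic energy above the separated molecules at ωB97M-V/def2-TZVP//B3LYP-D3(BJ)/def2-SVP in the gas phase turned out 2.7 kcal/mol too low.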